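`CCOC(=O)[C:8]1=[CH:1][CH2:4][S:3](=O)(=O)[CH2:5][CH:6]=[C:10]1C>>CCOC(=O)/[C:8]([CH:1]=[CH2:4])=[C:10](\C)[CH:6]=[CH2:5].O=[S:3]=O`

`CC[C:8]1=[CH:1][CH2:4][S:3](=O)(=O)[CH2:5][CH:6]=[C:10]1C>>CC/[C:8]([CH:1]=[CH2:4])=[C:10](\C)[CH:6]=[CH2:5].O=[S:3]=O`

One class holds both reactions shown: taken from left to right as drawn, either one is a cheletropic loss of sulfur dioxide from a 2,7-dihydrothiepine 1,1-dioxide to a hexa-1,3,5-triene whose middle double bond is cis along the chain.

Single change between the two: the group on C8, an ethoxycarbonyl group in the ethoxycarbonyl member and an ethyl group in the ethyl member. Left-hand side, for both members: one molecule, a seven-membered ring holding a sulfur with two oxygens on it. Ring order for my own reference: S3, C4, C1, C8, C10, C6, C5, and back to S3. Its two carbon-carbon double bonds are C1-C8 and C10-C6. Right-hand side, for both members: two molecules, sulfur dioxide and an open chain of six carbons running C4, C1, C8, C10, C6, C5, with three double bonds. Gone on the right are C4-S3 and C5-S3, so S3 holds no carbon there. C4-C1 rises to a double bond, C8-C10 rises to a double bond, and C6-C5 rises to a double bond. C1-C8 drops to a single bond, and C10-C6 drops to a single bond. Now the place of the changed group. On the left it is on C8, a ring carbon at one end of the C1-C8 double bond, so it is on an atom whose bonds change. C8 carries no bond to S3: C1 and C4 stand between them along one side of the ring, C10, C6 and C5 along the other. On the right it is on C8 again, now an end of the C8-C10 double bond in the middle of the chain.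

Lower means more negative or less positive, and a lower member is named only where the two differ by more than 1.0 kcal/mol; both reaction energies are defined alike: the difference between the separate, relaxed molecules of the two sides, with the left-hand side subtracted; in the solvent model no structure is relaxed again: reactants and products stand as optimised in the gas phase; the level B3LYP-D3(BJ)/def2-SVP and electronic energy are common to the four reaction energies.

In the gas phase, 18.5 kcal/mol is computed as the reaction energy of the ethoxycarbonyl member, 17.1 kcal/mol as that of the ethyl member: the ethyl member is lower in reaction energy by 1.4 kcal/mol.

The ethoxycarbonyl member has a reaction energy of 20.2 kcal/mol in a conductor-like polarizable continuum model of acetonitrile, the ethyl member one of 20.3 kcal/mol: a difference of 0.1 kcal/mol, too close to call.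

The ethyl member's reaction energy less the ethoxycarbonyl member's equals the energy of an exchange on paper, in which the ethyl member's reaction runs forwards and the ethoxycarbonyl member's backwards.

From the gas phase to the conductor-like model of acetonitrile, +1.7 kcal/mol is the shift of the ethoxycarbonyl member's reaction energy and +3.2 kcal/mol that of the ethyl member's; the difference between the two changes by 1.5 kcal/mol, from -1.4 kcal/mol to +0.1 kcal/mol.

The count for this class covers 128 pairs built from 92 reactions: the median shift of a reaction energy is 3.0 kcal/mol in size, the median change of a difference 0.4 kcal/mol; eight in ten differences change by 0.7 kcal/mol or less; ranking is possible in the gas phase for 82 pairs: in the conductor-like model of acetonitrile the ranking comes out the same in 70, opposite in none, too close to call in 12; the pairs counted for the class include this pair.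

Looking ahead to the next pair of this class, the difference in the gas phase serves as the estimate in the conductor-like model of acetonitrile, to within 0.7 kcal/mol eight times out of ten; the lower member stays the lower in 70 of 82 pairs that can be ranked; one reaction energy alone shifts by 3.0 kcal/mol in the median, at least double the 0.4 kcal/mol of a difference; what is measured is the change of medium, not the error of the continuum model.

Carried over unchanged, this pair's difference would be off by 1.5 kcal/mol, outside the 0.7 kcal/mol allowed; the ethyl member lies lower in the gas phase, while in the conductor-like model of acetonitrile no lower member can be named.

How often such an estimate holds was counted on some computed cases of the class; for further cases it may hold less often.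

With the geometries unchanged, a better level, ωB97M-V/def2-TZVP, gives gas-phase reaction energies of +25.8 kcal/mol for the ethoxycarbonyl member and +25.8 kcal/mol for the ethyl member. By those values the two reaction energies are too close to rank. In acetonitrile, by the same solvent shifts as above, they become +27.5 kcal/mol for the ethoxycarbonyl member and +29.0 kcal/mol for the ethyl member, so there the ethoxycarbonyl member has the lower reaction energy.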